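The ring of atoms in which the bonds change belongs to this reaction: `[CH2:7]=[N+:2]=[N-:3].CC[C:8](C)=[CH2:5]>>CC[C@:8]1(C)[N:3]=[N:2][CH2:7][CH2:5]1`. At the saddle point the reacting atoms form a ring of five: C7, N2, N3, C8 and C5. Three of them come from diazomethane, a chain of one carbon and two nitrogens: C7 is the methylene carbon, N2 the central nitrogen with the formal positive charge, and N3 the terminal nitrogen with the formal negative charge. The other two come from the alkene, whose double bond joins C5, a methylene end, to C8, which bears a methyl group and an ethyl group.

Read across the arrow, the drawing fixes the connections. The new bond C7-C5 joins the carbon of diazomethane to the methylene end of the alkene. The new bond N3-C8 joins the terminal nitrogen to the alkene carbon that carries the two alkyl groups. Both of these bonds form in the same step. C7-N2 drops to a single bond, and C5-C8 drops to a single bond. Nothing in the drawing breaks: no atom leaves, and the two reactants end up as one molecule. The formal charges on N2 and N3 are gone in the product. Going round the product, C8 is bonded to N3, N3 to N2, N2 to C7, C7 to C5, and C5 back to C8. C8 now carries four different substituents, namely the methyl group, the ethyl group, N3 and C5, and the product is drawn with one configuration at that carbon. What remains is how high the barrier of this one step stands.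

Each number in a solvent rests on single points at the gas-phase geometries, in electronic energy at B3LYP-D3(BJ)/def2-SVP, and is set against the gas phase; the barrier is counted from the complex of the two partners; up to 0.5 kcal/mol counts as about the same. The calculation gives the step a barrier of 18.4 kcal/mol in the gas phase. With the conductor-like model, acetonitrile leaves the barrier unchanged to the tenth of a kcal/mol; toluene leaves it unchanged to the tenth of a kcal/mol: both count as about the same as in the gas phase. With SMD, acetonitrile lowers the barrier by 0.8 kcal/mol; toluene lowers it by 0.6 kcal/mol. Between the conductor-like model and SMD the barrier differs most for acetonitrile: by 0.8 kcal/mol, SMD's being the lower. Charges are IAO charges. The labelled atoms are C7, N2 and N3 of diazomethane and C5 and C8 of the alkene; at them C7-C5 and N3-C8 form, and C7-N2 and C5-C8 drop to single bonds. The labelled atoms bear 0.32 e less charge, whatever its sign, at the transition state than at the reactant end of the path. In every 100 of the 7,221 steps computed alike whose labelled atoms bear over 0.10 e less charge, signs aside, at the transition state, acetonitrile in the conductor-like model lowers the barrier in 31, raises it in 32 and leaves it about the same in 37: this step belongs to the 37 with about the same barrier; in SMD acetonitrile lowers this step's barrier.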